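Which groups sit on or next to the reacting atoms? The step as drawn is `O=[C:5]1[CH2:4]/[C:9](=C\c2ccoc2)[O:6]1>>O=[C:5]=[CH2:4].C(c1ccoc1)=[C:9]=[O:6]`.

As drawn, from left to right, this step is a [2+2] cycloreversion of a 4-alkylidene beta-lactone to two ketenes.

What is the reactant? The molecule `O=[C:5]1[CH2:4]/[C:9](=C\c2ccoc2)[O:6]1` holds a four-membered ring, whose atoms run in the order C5, C4, C9, O6. C5 is the carbonyl carbon of the lactone, and O6 is its ring oxygen. C4 is a methylene group. C9 carries the alkylidene group: an exocyclic double bond to a carbon that bears one hydrogen and a furan ring.

How do the two carbon ends of the breaking ring differ? The furan ring stands on the carbon next to C9, one atom away from the reacting atoms. C4 carries hydrogens alone.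

What stands on the product side? There are two molecules. The first, `[CH2:4]=[C:5]=O`, is the unsubstituted ketene, with its methylene end at C4 and C5 as its middle carbon. The second, `[O:6]=[C:9]=Cc1ccoc1`, is a ketene with the furan ring on its substituted end, C9 as its middle carbon and O6 as its oxygen.

Which bonds are gone, and which are new? No pair of atoms that stands apart in the reactant is joined on the product side. Two bonds break: C4-C9 and C5-O6. C4-C5 rises to a double bond, and O6-C9 rises to a double bond.

Both reaction energies are taken between the separate, relaxed molecules of the two sides, the reactant side's energy being taken off the product side's; energies, geometries and harmonic frequencies alike come from B3LYP-D3(BJ)/def2-SVP, gas phase; the class is one in which one molecule becomes two; 298.15 K, every species an ideal gas at 1 atm.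

For this step the calculation gives a reaction energy of 29.7 kcal/mol in electronic energy and of 12.2 kcal/mol in free energy: its correction is -17.5 kcal/mol.

The entropy term alone comes to -13.6 kcal/mol: two molecules move and turn freely where one did, and what was vibration is now free motion; the rest of the correction, -3.9 kcal/mol, is zero-point energy and thermal enthalpy.

Leaving the class aside and counting all 8,144 computed steps in which one molecule becomes two, none larger than 24 non-hydrogen atoms, the median correction is -15.1 kcal/mol, four in five from -17.1 kcal/mol to -13.3 kcal/mol; a step of an unknown class can go by this: take 15.1 kcal/mol off its electronic reaction energy, give or take 2.0 kcal/mol. That margin comes from the steps counted, most of which lose a small molecule, and does not hold for every class: many steps that split a molecule take off about 18 kcal/mol.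

In this one class 54 steps are counted: median correction -17.2 kcal/mol, four fifths of them between -17.7 kcal/mol and -16.9 kcal/mol; this step's own correction lies inside that range.

On a further step of the class the estimate of the reaction energy in free energy is its electronic reaction energy less 17.2 kcal/mol, give or take 0.5 kcal/mol, that range's farthest reach from its median; the two margins come from how far the corrections scatter; the error of the level itself is in neither.

Here the rule by the count of molecules yields 14.6 kcal/mol and the calculation 12.2 kcal/mol: a gap of 2.4 kcal/mol, outside that rule's margin of 2.0 kcal/mol.

By the class's median, 29.7 kcal/mol less 17.2 kcal/mol, the estimate for this step is 12.5 kcal/mol: a gap of 0.3 kcal/mol to the computed 12.2 kcal/mol, inside the class's margin of 0.5 kcal/mol; here the class's rule comes nearer.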